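`[H]/N=[C:7](\C)[CH:5](/[CH:1]=[CH:2]\[NH2:10])[NH2:3]>>[H]/[N:10]=[CH:2]/[CH:1]=[CH:5]\[NH2:3].[H]/N=[CH:7]\C`

Which atom of the imine group that bears the methyl group is most negative at the transition state of the three places? As drawn, the reactant is a chain with an enamine end, a central carbon that bears an amino group, and the imine group on that carbon. C7-H10 forms, N10-H10 breaks and C7-C5 breaks, giving two molecules. On the product side, where the path ends, the product molecules lie side by side in one complex.

In e, and in the order reactant end of the path, transition state, product end, the named atoms bear these IAO charges, at B3LYP-D3(BJ)/def2-SVP: H10 0.26, 0.21, 0.14; N10 -0.49, -0.46, -0.50; C2 -0.02, 0.01, 0.04; C1 -0.26, -0.27, -0.31; C5 -0.01, 0.06, 0.03; C7 0.19, -0.03, 0.07; N3 -0.54, -0.45, -0.45. C7 is the imine carbon, with the methyl group and the imine nitrogen beside it, and C7 is more negative at the transition state than at either end of the path: by 0.22 e than at the reactant end, by 0.10 e than at the product end.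

Bond by bond, the Wiberg order (IAO basis, at B3LYP-D3(BJ)/def2-SVP) at the reactant end of the path, the transition state, the product end: C7-H10 0.00, 0.31, 0.92; N10-H10 0.84, 0.59, 0.00; C7-C5 0.95, 0.26, 0.00; C2-N10 1.20, 1.37, 1.76; C2-C1 1.75, 1.50, 1.21; C1-C5 0.99, 1.28, 1.53; N3-C5 1.02, 1.29, 1.37. C7-C5 joins the imine carbon to the carbon that bears the amino group, N10-H10 belongs to the amino end of the enamine, and at the transition state C7-C5, which breaks, has gone through 73% of its change in bond order, the most among the bonds that form or break, and N10-H10, which breaks, through 30%, the least. Over the bonds that form or break (C7-H10, N10-H10 and C7-C5), and not over those that only change their order, the synchronicity at the transition state comes to 0.70; at 1 all of them would have gone through the same share of their change in bond order. The Wiberg orders of an atom's own changing bonds, summed at the reactant end of the path, then at the transition state, then at the product end: C7 (C7-H10 and C7-C5): 0.95, 0.57, 0.92, with its lowest value at the transition state. Of every 100 named atoms, in the steps computed for this set as this one was, that have two or more changing bonds and are more negative at the transition state than at either end of the path, the sum of these bonds' orders is lowest at the transition state, by 0.10 or more against both ends, in 95, neither lowest nor highest by that much in 5, and highest in 0; C7 is one of the 95 with the lowest sum at the transition state. For the passage of H10 from N10 to C7 and the parting of the chain at C5, the calculation finds a barrier in electronic energy above the minimum at the reactant end of the path at ωB97M-V/def2-TZVP//B3LYP-D3(BJ)/def2-SVP in the gas phase that comes to 58.5 kcal/mol.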